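`CC[C:2]([CH:4]=[CH2:3])=[CH2:6].FC(F)[CH:7]=[O:8]`

In the diene, an ethyl group sits on C2, one of the two inner carbons, while C3 and C6 are the unsubstituted methylene ends. The aldehyde carries a difluoromethyl group on its carbonyl carbon C7, which is joined to O8. The step as drawn is `CC[C:2]([CH:4]=[CH2:3])=[CH2:6].FC(F)[CH:7]=[O:8]>>CC[C:2]1=[CH:4][CH2:3][C@@H:7](C(F)F)[O:8][CH2:6]1`. As drawn, from left to right, this step is a hetero-Diels-Alder reaction of a diene with a heterodienophile. The new bonds C3-C7 and C6-O8 close a six-membered ring. In that ring, C4-C2 rises to a double bond, while C3-C4, C2-C6 and C7-O8 each drop to a single bond.

From the structures one would expect the difluoromethyl group to pull electron density out of the carbonyl. The ethyl group should enrich the diene further. The forecaster reasoned that the fluorines and the alkyl donor would lower the barrier from what a plain aldehyde would need. The forecaster expected a moderately negative reaction energy. The forecaster reasoned that only one carbon-oxygen single bond and one carbon-carbon bond would be gained against two lost pi bonds. The difluoromethyl group next to the ring oxygen was thought to add a small extra stabilization.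

A quoted barrier needs a stated convention. The level is ωB97M-V/def2-TZVP//B3LYP-D3(BJ)/def2-SVP in the gas phase, the energies are given in electronic energy and a barrier is counted from the separated molecules, unless something else is named. On this convention the saddle point stands at a barrier of 19.8 kcal/mol at ωB97M-V/def2-TZVP//B3LYP-D3(BJ)/def2-SVP in the gas phase, in electronic energy, above the separated molecules. The blind forecast of 26.0 kcal/mol for the barrier in electronic energy above the separated molecules at ωB97M-V/def2-TZVP//B3LYP-D3(BJ)/def2-SVP in the gas phase came out 6.2 kcal/mol too high.

The same saddle point can be quoted in other kinds of energy. Counting zero-point energy brings a barrier of 21.6 kcal/mol at ωB97M-V/def2-TZVP//B3LYP-D3(BJ)/def2-SVP in the gas phase, in electronic energy with zero-point energy, above the separated molecules. The enthalpy of activation is the heat content of the saddle point minus that of the separated molecules, with the vibrational, rotational and translational energies counted in. The calculation places it at a barrier of 20.8 kcal/mol at ωB97M-V/def2-TZVP//B3LYP-D3(BJ)/def2-SVP in the gas phase, in enthalpy, above the separated molecules. Free energy brings a barrier of 34.8 kcal/mol at ωB97M-V/def2-TZVP//B3LYP-D3(BJ)/def2-SVP in the gas phase, in free energy (harmonic, 1 atm), above the separated molecules. A different treatment of the low modes and a different standard state yield a barrier of 33.6 kcal/mol at ωB97M-V/def2-TZVP//B3LYP-D3(BJ)/def2-SVP in the gas phase, in free energy (low modes after Grimme, 1 M), above the separated molecules.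

The level of theory is the next thing to vary. The barrier in electronic energy above the separated molecules in the gas phase, always with the saddle point and the minima on both sides as optimised at B3LYP-D3(BJ)/def2-SVP, comes to 13.1 kcal/mol at B3LYP-D3(BJ)/def2-SVP, 19.7 kcal/mol at B3LYP/6-31G(d), 14.7 kcal/mol at PBE0-D3(BJ)/def2-TZVP, 18.8 kcal/mol at ωB97X-D/6-311+G(d,p) and 19.8 kcal/mol at ωB97M-V/def2-TZVP.

Continuum media come last, and here the barrier, counted from the separated molecules, moves by 0.9 kcal/mol on the way from the gas phase into the SMD (solvation model based on density) continuum model of acetonitrile, at B3LYP-D3(BJ)/def2-SVP, in electronic energy: the two values count as about the same. For the second solvent, the barrier, counted from the separated molecules, moves by 0.3 kcal/mol on the way from the gas phase into the SMD (solvation model based on density) continuum model of toluene, at B3LYP-D3(BJ)/def2-SVP, in electronic energy: the two values count as about the same.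

What remains is where the step leads. The path closes with a -31.1 kcal/mol reaction energy at ωB97M-V/def2-TZVP//B3LYP-D3(BJ)/def2-SVP in the gas phase, in electronic energy, between the minima at the two ends of the path. The balance is a -34.4 kcal/mol reaction energy at ωB97M-V/def2-TZVP//B3LYP-D3(BJ)/def2-SVP in the gas phase, in electronic energy, between the separate, relaxed molecules of the two sides. The blind forecast of -17.0 kcal/mol for the reaction energy in electronic energy between the separate, relaxed molecules of the two sides at ωB97M-V/def2-TZVP//B3LYP-D3(BJ)/def2-SVP in the gas phase came out 17.4 kcal/mol too high.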